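On seeing the two structures, the forecaster thought of a ring closure in which both new bonds are made in a single event. The drawn molecules allow that reading. Partner A is `[O-:1][N+:3]#[C:7]Br`, which bears O1, N3 and C7, and partner B is `CO/[CH:9]=[CH:6]/C=O`, which bears C6 and C9. Partner A is a short chain of bromine, carbon, nitrogen and oxygen, with a formal positive charge on N3 and a formal negative charge on O1. Partner B is an alkene that carries a methoxy group on C9 and an aldehyde group on C6. In the product `CO[C@H:9]1[O:1][N:3]=[C:7](Br)[C@@H:6]1C=O` a five-membered ring has appeared. C7-C6 forms and O1-C9 forms, and these are the two new bonds of the step.

The forecaster reasoned that the methoxy group would push electron density through the double bond toward C6, and that the aldehyde group would pull it the same way. It reasoned that C6 should therefore be the nucleophilic carbon of the alkene and C9 the electrophilic one. In the forecaster's view O1 would be the nucleophilic end of the other molecule, and it thought that C7 would be the electrophilic end with the bromine adding to that character. The forecaster argued that the two matched pairs of ends should bring the barrier below that of a plain alkene. It expected the carbon-carbon contact at the saddle point to be the tighter of the two and the oxygen-carbon contact to be the longer one. The forecaster judged that the reaction should give off a good deal of free energy, since two sigma bonds would be bought with pi bonds. From that it inferred that the saddle point should come early, with both new bonds still long.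

Now to the computed geometry, where the reacting atoms form a ring of five atoms, with the aldehyde carbonyl group s-cis to the C6-C9 double bond. The optimised saddle point has a C7-C6 distance of 2.27 Å at the transition state. The forecast of 2.15 Å for C7-C6 was 0.12 Å too short, which counts as a hit. At the other end of the ring the structure shows an O1-C9 distance of 2.39 Å. For this oxygen-carbon contact, the forecast of 2.40 Å for O1-C9 was 0.01 Å too long, which counts as a hit. For scale, the finished ring has a C7-C6 distance of 1.51 Å at the product end of the path and an O1-C9 distance of 1.45 Å.

How far have the bonds themselves come at that point? A word on definitions is needed here: the bond orders are of Wiberg's kind, in the IAO basis and the charges are IAO charges, at B3LYP-D3(BJ)/def2-SVP. In the calculation, C7-C6 has made 25% of its change in bond order at the transition state, and O1-C9 has made 19% of its change in bond order. The old multiple bonds can be looked at in the same way: the saddle point has C7-N3 with a bond order of 2.09 and C6-C9 with a bond order of 1.46. As for charge passing between the two molecules, partner A has taken up 0.09 e of charge at the transition state. On the whole course, the path runs in one stage. Regarding the place of the saddle point along it, the blind forecast that the transition state would be early holds: the saddle point is early.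

What remains is the energy, and the convention comes before any value: barriers are counted from the complex of the two partners; unless something else is named they are given in free energy (harmonic, 1 atm), in the gas phase, at B3LYP-D3(BJ)/def2-TZVP//B3LYP-D3(BJ)/def2-SVP. The cost of bending the two molecules into their saddle-point shapes can be split up, and the 15.8 kcal/mol of electronic energy to distort partner A, the 5.5 kcal/mol of electronic energy to distort partner B and the electronic interaction energy of -15.6 kcal/mol between them add up to the barrier of 5.7 kcal/mol in electronic energy above the separated molecules at B3LYP-D3(BJ)/def2-SVP in the gas phase. Between the two ends of the path the calculation finds a reaction energy in free energy (harmonic, 1 atm) between the minima at the two ends of the path at B3LYP-D3(BJ)/def2-TZVP//B3LYP-D3(BJ)/def2-SVP in the gas phase that comes to -30.0 kcal/mol. The climb to the saddle point comes out as a barrier of 15.2 kcal/mol in free energy (harmonic, 1 atm) above the complex of the two partners at B3LYP-D3(BJ)/def2-TZVP//B3LYP-D3(BJ)/def2-SVP in the gas phase. The blind forecast of 15.0 kcal/mol for the barrier in free energy (harmonic, 1 atm) above the complex of the two partners at B3LYP-D3(BJ)/def2-TZVP//B3LYP-D3(BJ)/def2-SVP in the gas phase was 0.2 kcal/mol too low, which counts as a hit. For steps of this kind the more reliable ωB97M-V/def2-TZVP puts the reaction energy about 12 kcal/mol lower than B3LYP-D3(BJ)/def2-TZVP does, which would make it about -42 kcal/mol in free energy for this step.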